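The bonds to be made and broken stand in `CC(=O)[CH:4]=[N+:2]=[N-:3].CC[CH:1]=[S:8]>>CC[C@@H:1]1[N:3]=[N:2][C@H:4](C(C)=O)[S:8]1`: C4-S8 and N3-C1 form, and C4-N2 and S8-C1 each drop to a single bond. As drawn, from left to right, this step is a 1,3-dipolar cycloaddition of a diazo compound to a thiocarbonyl group. The diazo compound carries an acetyl group and a hydrogen on C4, and C4 is double-bonded to N2. N2 bears the formal positive charge, and the terminal nitrogen N3 bears the formal negative charge. The thiocarbonyl compound has an ethyl group and a hydrogen on C1, which is double-bonded to S8. C4 and N3 are the two ends of the diazo unit, and C1 and S8 are the two ends of the thiocarbonyl group. The product holds a new five-membered ring of C1, N3, N2, C4 and S8, and it carries no formal charges. C4 now bears S8, N2, the acetyl group and a hydrogen; C1 bears S8, N3, the ethyl group and a hydrogen. Both carbons are drawn as stereocentres with a defined configuration. Both barriers count from the separated molecules, at B3LYP-D3(BJ)/def2-SVP in the gas phase, with geometries and harmonic frequencies of that level; in this class two molecules meet at the saddle point. To the electronic barrier is added the change in zero-point energy, the energy that a molecule's vibrations keep even at absolute zero. The electronic barrier of this step, 3.8 kcal/mol, becomes 5.1 kcal/mol with zero-point energy: the correction amounts to +1.3 kcal/mol. Over 44 counted steps of the class: a median correction of +1.4 kcal/mol, +1.0 kcal/mol to +1.8 kcal/mol for four in five; this step's correction lies inside that range. To estimate a further step of this class, add 1.4 kcal/mol to its electronic barrier and expect to be within 0.4 kcal/mol, as for at least four in five counted steps. This step's own sum, 5.2 kcal/mol, misses the computed 5.1 kcal/mol by 0.1 kcal/mol: inside the margin.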